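`O=[N+]([O-])[C:3]1=[CH:7][C@H:1]2O[C@@H:6]1[CH:8]=[CH:4]2`

A nitro group sits on C3, and C3 carries a double bond to C7, which bears one hydrogen. C1 and C6 are the two bridgehead carbons, tied together by the ring oxygen. C1 is bonded to C7 and C6 to C3, and the second double bond joins C4 and C8. The step as drawn runs `O=[N+]([O-])[C:3]1=[CH:7][C@H:1]2O[C@@H:6]1[CH:8]=[CH:4]2>>O=[N+]([O-])[C:3]#[CH:7].o1[cH:1][cH:4][cH:8][cH:6]1`. The step drawn here, read from left to right, is a retro-Diels-Alder loss of an alkyne from a 7-oxanorbornadiene to a furan.

C1-C7 and C6-C3 break. C3-C7 becomes a triple bond, and the nitro group stays on C3. C1-C4 and C8-C6 rise to double bonds, while C4-C8 drops to a single bond, and the oxygen with its four carbons is left as a furan ring.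

The forecaster reasoned that furan ring character would return at the saddle point and that the oxygen bridge would weaken the framework. The forecaster thought the nitro group on C3 would polarise C6-C3. It expected a barrier lower than in an unsubstituted case. The forecaster reasoned that two single bonds would be traded for one new pi bond and a furan ring. It expected the products to lie uphill of the reactant.

How high is the climb? Energies are given in electronic energy at ωB97M-V/def2-TZVP//B3LYP-D3(BJ)/def2-SVP in the gas phase, unless something else is named, and a barrier is counted from the reactant at its lowest located minimum. The saddle point stands at a barrier of 46.9 kcal/mol in electronic energy above the reactant at its lowest located minimum at ωB97M-V/def2-TZVP//B3LYP-D3(BJ)/def2-SVP in the gas phase. The blind forecast of 25.0 kcal/mol for the barrier in electronic energy above the reactant at its lowest located minimum at ωB97M-V/def2-TZVP//B3LYP-D3(BJ)/def2-SVP in the gas phase was 21.9 kcal/mol too low.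

A chemist planning a reaction will want to know which of several barrier figures is meant, so take them one kind at a time. With zero-point energy included, the calculation has a barrier of 44.1 kcal/mol in electronic energy with zero-point energy above the reactant at its lowest located minimum at ωB97M-V/def2-TZVP//B3LYP-D3(BJ)/def2-SVP in the gas phase. Enthalpy comes with a barrier of 44.8 kcal/mol in enthalpy above the reactant at its lowest located minimum at ωB97M-V/def2-TZVP//B3LYP-D3(BJ)/def2-SVP in the gas phase. Free energy brings a barrier of 42.8 kcal/mol in free energy (harmonic, 1 atm) above the reactant at its lowest located minimum at ωB97M-V/def2-TZVP//B3LYP-D3(BJ)/def2-SVP in the gas phase. With the low modes treated after Grimme, the figure is a barrier of 43.2 kcal/mol in free energy (low modes after Grimme, 1 atm) above the reactant at its lowest located minimum at ωB97M-V/def2-TZVP//B3LYP-D3(BJ)/def2-SVP in the gas phase.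

The standard state of a free energy for a dissolved species is the reference concentration at which that species is counted. On that reference, the harmonic treatment shows a barrier of 42.8 kcal/mol in free energy (harmonic, 1 M) above the reactant at its lowest located minimum at ωB97M-V/def2-TZVP//B3LYP-D3(BJ)/def2-SVP in the gas phase. The treatment after Grimme shows a barrier of 43.2 kcal/mol in free energy (low modes after Grimme, 1 M) above the reactant at its lowest located minimum at ωB97M-V/def2-TZVP//B3LYP-D3(BJ)/def2-SVP in the gas phase.

Where does the count begin? The path has a starting point of its own, and from there the calculation has a barrier of 46.9 kcal/mol in electronic energy above the minimum at the reactant end of the path at ωB97M-V/def2-TZVP//B3LYP-D3(BJ)/def2-SVP in the gas phase.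

Now the far side of the saddle point. The path closes with a reaction energy of 27.6 kcal/mol in electronic energy between the minima at the two ends of the path at ωB97M-V/def2-TZVP//B3LYP-D3(BJ)/def2-SVP in the gas phase. The same minima give a reaction energy of 23.1 kcal/mol in electronic energy between the minima at the two ends of the path at B3LYP-D3(BJ)/def2-SVP in the gas phase. The two products give a reaction energy of 31.7 kcal/mol in electronic energy between the separate, relaxed molecules of the two sides at ωB97M-V/def2-TZVP//B3LYP-D3(BJ)/def2-SVP in the gas phase. The blind forecast of 4.0 kcal/mol for the reaction energy in electronic energy between the separate, relaxed molecules of the two sides at ωB97M-V/def2-TZVP//B3LYP-D3(BJ)/def2-SVP in the gas phase was 27.7 kcal/mol too low.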